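`COc1c[cH:1][cH:3][cH:8][c:4]1[O:2][CH2:9][CH:11]=[CH2:10]`

Two events define this step: C8-C10 forms and O2-C9 breaks. In the reactant `COc1c[cH:1][cH:3][cH:8][c:4]1[O:2][CH2:9][CH:11]=[CH2:10]` an allyl group hangs from the ring oxygen O2 through its methylene carbon C9, and the chain continues through C11 to the terminal methylene carbon C10. C8 is the ring carbon next to C4, the carbon that bears O2, and it carries a hydrogen; the other neighbour of C4 carries the methoxy group. When the terminal carbon C10 attaches to C8, the allyl group turns end for end. C9-C11 rises to a double bond, while C11-C10 drops to a single bond. C4-O2 rises to a double bond, which leaves a ketone in the product `COC1=C[CH:1]=[CH:3][C@H:8]([CH2:10][CH:11]=[CH2:9])[C:4]1=[O:2]`. C8 keeps its hydrogen and becomes a stereocentre with four single bonds, and the six-membered carbon ring of the product is drawn as a cyclohexadienone with the methoxy group on one of its double bonds.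

At the saddle point the atoms O2, C4, C8, C10, C11 and C9 form a six-membered ring in a chair shape, and a bond that changes, C3-C1, lies outside that ring. The saddle point and the minima on both sides were optimised at one level only; every other level enters as a single point on these same geometries.

How high is the barrier of this step, and how does the number differ between levels? For what comes next, the level is B3LYP-D3(BJ)/def2-SVP in the gas phase and the energies are given in electronic energy, unless something else is named; a barrier is counted from the reactant at its lowest located minimum. At the geometry's own level the calculation finds a 32.0 kcal/mol barrier in electronic energy above the reactant at its lowest located minimum at B3LYP-D3(BJ)/def2-SVP in the gas phase. The energy balance of the two sides is an 8.9 kcal/mol reaction energy in electronic energy between the separate, relaxed molecules of the two sides at B3LYP-D3(BJ)/def2-SVP in the gas phase.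

The second level in turn is a single point, and it yields a 33.8 kcal/mol barrier in electronic energy above the reactant at its lowest located minimum at PBE0-D3(BJ)/def2-TZVP//B3LYP-D3(BJ)/def2-SVP in the gas phase. As for the shift, going from B3LYP-D3(BJ)/def2-SVP to PBE0-D3(BJ)/def2-TZVP//B3LYP-D3(BJ)/def2-SVP, in electronic energy in the gas phase, raises the barrier, counted from the reactant at its lowest located minimum, by 1.9 kcal/mol. The same level assigns the step an 8.1 kcal/mol reaction energy in electronic energy between the separate, relaxed molecules of the two sides at PBE0-D3(BJ)/def2-TZVP//B3LYP-D3(BJ)/def2-SVP in the gas phase.

What does the third level return for the same structures? Its single points amount to a 36.5 kcal/mol barrier in electronic energy above the reactant at its lowest located minimum at ωB97X-D/6-311+G(d,p)//B3LYP-D3(BJ)/def2-SVP in the gas phase. Beside it stands a 5.5 kcal/mol reaction energy in electronic energy between the separate, relaxed molecules of the two sides at ωB97X-D/6-311+G(d,p)//B3LYP-D3(BJ)/def2-SVP in the gas phase. Against the geometry's own level, going from B3LYP-D3(BJ)/def2-SVP to ωB97X-D/6-311+G(d,p)//B3LYP-D3(BJ)/def2-SVP, in electronic energy in the gas phase, raises the barrier, counted from the reactant at its lowest located minimum, by 4.5 kcal/mol.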